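`C[N:3]=[N+:5]=[N-:9].COC(=O)C[C:6]#[C:2]C`

The ring in which the bonds change takes in five atoms, N3, N5, N9, C2 and C6, and the reaction as drawn is `C[N:3]=[N+:5]=[N-:9].COC(=O)C[C:6]#[C:2]C>>COC(=O)C[c:6]1[n:3](C)[n:5][n:9][c:2]1C`. As drawn, from left to right, this step is a 1,3-dipolar cycloaddition of an azide to an alkyne. The azide `C[N:3]=[N+:5]=[N-:9]` is a chain of three nitrogen atoms: N3 carries a methyl group, N5 in the middle bears a formal positive charge, and N9 at the open end bears a formal negative charge. The alkyne `C[C:2]#[C:6]CC(=O)OC` is the methyl ester of a pentynoic acid, with its triple bond between C6 and C2. C2 carries a methyl group, and C6 carries a methylene group that links it to the ester group. The product `COC(=O)C[c:6]1[c:2](C)[n:9][n:5][n:3]1C` is a single neutral molecule, a triazole whose ring consists of the five atoms named above. Two bonds form: N3-C6 joins the nitrogen bearing the methyl group to the carbon bearing the methylene group, and N9-C2 joins the open end of the azide to the carbon bearing the methyl group. The methyl group on N3 and the methylene group on C6 thereby stand on neighbouring ring atoms. No bond breaks as drawn. N3-N5 drops to a single bond, and C6-C2 drops from a triple bond to a double bond of the ring. N5 and N9 carry no formal charge on the product side. The level is B3LYP-D3(BJ)/def2-SVP in the gas phase, for geometries and harmonic frequencies too; the class is one in which two molecules become one; the two reaction energies told here are taken between the separate, relaxed molecules of the two sides, as the product side's energy less the reactant side's; each species counts as an ideal gas at 1 atm, 298.15 K. This step's reaction energy is -76.1 kcal/mol in electronic energy and -56.2 kcal/mol in free energy: a correction of +19.9 kcal/mol. The entropy term alone comes to +16.2 kcal/mol: the product is one molecule where two moved and turned freely, and that motion is now vibration; beside the entropy term stands +3.7 kcal/mol of zero-point energy and thermal enthalpy. Class aside, over 22,021 computed steps in which two molecules become one, none larger than 28 non-hydrogen atoms, the corrections centre on a median of +18.1 kcal/mol, with four in five between +16.1 kcal/mol and +19.7 kcal/mol; where no class is known, add 18.1 kcal/mol to the electronic reaction energy and keep a margin of 2.0 kcal/mol. The margin is too narrow for some kinds of joining, though, whose correction is only about 15 kcal/mol. Among 427 counted steps of this class the median correction is +18.3 kcal/mol; +16.9 kcal/mol to +19.8 kcal/mol holds four in five; the step told here stands over that range. With the class known, add 18.3 kcal/mol to a further step's electronic reaction energy to get the one in free energy, with a margin of 1.5 kcal/mol (how far that range reaches from its median); a margin here is on the correction alone, not on the reaction energy's own accuracy. For this step the count of molecules alone leads to -58.0 kcal/mol, the calculation to -56.2 kcal/mol: a gap of 1.8 kcal/mol, inside the count's margin of 2.0 kcal/mol. The class's rule on this step: -76.1 kcal/mol plus 18.3 kcal/mol gives -57.8 kcal/mol, 1.6 kcal/mol from the computed -56.2 kcal/mol, outside the class's margin of 1.5 kcal/mol; the nearer estimate is the class's.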